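In `C=C[N:6]=[CH2:7].C=[C:9](C)[C:3]#N>>C=C[N:6]([CH2:7][C:3]#N)[C:9](=C)C`, N6 of the imine carries a vinyl group and is joined by its double bond to C7, a methylene end; in methacrylonitrile, C9 carries a methyl group and a terminal methylene on a double bond, and C3, the carbon of the cyano group, is bonded directly to C9. The class of this step gathers steps that start from two molecules, drawn from a public data set and recomputed alike, in each of which, as here, a carbon-carbon bond forms, a carbon-nitrogen bond forms, a carbon-carbon bond breaks and a carbon-nitrogen double bond becomes a single bond. For the class it counts which bonds change and which of them share an atom, nothing else in the molecules; no member has more than 10 non-hydrogen atoms.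

The reacting atoms are C3 and C9 of the nitrile and C7 and N6 of the imine, and among these four C7 alone carries hydrogen, two atoms of it. C3 and C9 begin as neighbours in one molecule, C7 and N6 as neighbours in the other, and each new bond joins an atom of one molecule to an atom of the other. C9-C3 breaks and C3-C7 forms, which moves the cyano group from C9 onto the methylene end of the imine. In the same step C9-N6 forms, and C7-N6 drops to a single bond. At the saddle point the reacting atoms form a ring of four atoms. The product is a tertiary amine: N6 now bears the vinyl group, C7 and C9, and C7 bears the cyano group.

Barriers from the separated molecules, in electronic energy, in the gas phase, on geometries optimised at B3LYP-D3(BJ)/def2-SVP. This step's barrier reads 60.8 kcal/mol at M06-2X/def2-TZVP and 61.9 kcal/mol at ωB97M-V/def2-TZVP, a move by +1.1 kcal/mol. That move has a median of +0.6 kcal/mol in its class (44 steps computed alike) and runs from -0.8 kcal/mol to +1.2 kcal/mol in eight of ten: this step lies inside that span. The class's median move, +0.6 kcal/mol, is smaller than the allowance, so it is the allowance that counts; for a next step computed alike expect the barrier at ωB97M-V/def2-TZVP within 1.4 kcal/mol of its barrier at M06-2X/def2-TZVP plus the class's median: it held in eight of ten or more of these steps. This step's own barriers, 60.8 kcal/mol at M06-2X/def2-TZVP and 61.9 kcal/mol at ωB97M-V/def2-TZVP, differ by 1.1 kcal/mol; once the median is added the distance is 0.5 kcal/mol (the sum: 61.4 kcal/mol): within the allowance. This step is itself among the 44 steps counted.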